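In `[H]/[N:9]=[C:5](\C)[CH2:1][CH:8](O)[OH:6]>>O[CH:8]=[O:6].C[C:5]([NH2:9])=[CH2:1]`, the bonds to be made and broken are these: N9-H6 forms, H6-O6 breaks and C1-C8 breaks. A hydrogen-nitrogen bond forms, a carbon-carbon bond breaks, a hydrogen-oxygen bond breaks, a carbon-carbon single bond becomes a double bond, a carbon-oxygen single bond becomes a double bond and a carbon-nitrogen double bond becomes a single bond: this pattern the step shares with the other members of its class, steps that start from one molecule, all from a public data set, all recomputed alike. Of a structure only the changing bonds, and which of them have an atom in common, decide on membership; 10 non-hydrogen atoms is the largest member's size. The reactant `[H]/[N:9]=[C:5](\C)[CH2:1][CH:8](O)[OH:6]` is one open chain of four carbon atoms that holds an imine at one end and a geminal diol at the other. C5 is the imine carbon: it carries a methyl group, the methylene carbon C1 and the double bond to N9. N9 bears one hydrogen of its own. C1 bears two hydrogens and links C5 to C8. C8 bears one hydrogen and two hydroxyl groups, and the oxygen of one of these is O6, with H6 on it. At the saddle point the reacting atoms H6, O6, C8, C1, C5 and N9 form a ring of six atoms. In the same step, C8-O6 rises to a double bond, C5-C1 rises to a double bond and C5-N9 drops to a single bond. The products are formic acid `[O:6]=[CH:8]O`, with O6 as its carbonyl oxygen on C8, and the enamine `[CH2:1]=[C:5](C)[NH2:9]`, with C1 as a terminal methylene end and N9 as an amino group carrying the former H6. Barriers from the minimum at the reactant end of the path, in electronic energy, in the gas phase, on geometries optimised at B3LYP-D3(BJ)/def2-SVP. 25.4 kcal/mol at B3LYP-D3(BJ)/def2-SVP, 30.1 kcal/mol at ωB97M-V/def2-TZVP: this step's barrier moves by +4.7 kcal/mol between the two. That move has a median of +5.1 kcal/mol in its class (31 steps computed alike) and runs from +3.4 kcal/mol to +7.3 kcal/mol in eight of ten: this step lies inside that span. The barrier at ωB97M-V/def2-TZVP of a next step computed alike is estimated by its barrier at B3LYP-D3(BJ)/def2-SVP with the class's median added, give or take 2.2 kcal/mol: in the class itself that held for eight of ten or more of the steps. This step's own two misses: 4.7 kcal/mol with nothing added, 0.4 kcal/mol with the median added (30.5 kcal/mol against 30.1 kcal/mol); the second is within the allowance. This step is one of the 31 steps counted.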